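`N[CH:7]([CH:5]=O)[CH:10](O)[OH:4]>>N/[CH:7]=[CH:10]\O.O=[CH:5][OH:4]` is the first reaction of the case under discussion and `C/[CH:2]=[CH:11]\[C:9](N)=[C:12](\C)O>>C[CH:2]1[CH:11]=[C:9](N)[C:12]1(C)O` is the second reaction. The two share no molecule. The discussion reads each off its drawing and then asks what the calculation adds.

What goes into the first reaction is a single open-chain molecule, `N[CH:7]([CH:5]=O)[CH:10](O)[OH:4]`. Its central carbon, C7, carries an amino group, a hydrogen and two carbon substituents. One of these is the formyl carbon C5, doubly bonded to its oxygen. The other is C10, which holds two hydroxyl groups and a hydrogen; O4 is the oxygen of one of these hydroxyl groups. Three carbons in a row bear four heteroatoms among them. Two bonds break and one forms. C7-C5 breaks, which detaches the formyl carbon from the chain. C10-O4 breaks, which takes one hydroxyl group off C10. C5-O4 forms, and the hydroxyl group that left C10 ends on C5. C10-C7 rises to a double bond. The atoms C5, C7, C10 and O4 make up the ring of four atoms at the transition state. O4 keeps its hydrogen on both sides of the arrow, as drawn. At the end there are two molecules: `N/[CH:7]=[CH:10]\O`, an alkene with the amino group on C7 and the remaining hydroxyl group on C10, and `O=[CH:5][OH:4]`, formic acid, in which C5 holds its original carbonyl oxygen and the newly arrived O4. A carbon-carbon double bond and a carboxylic acid group are present at the end that were absent at the start; the aldehyde group and the pair of hydroxyl groups on one carbon are gone. How high is the barrier to this exchange, and what does each kind of energy make of it?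

The level is ωB97M-V/def2-TZVP on geometries from B3LYP-D3(BJ)/def2-SVP in the gas phase throughout; each barrier is counted from the minimum at the reactant end of the path. Zero-point and thermal terms come from the frequencies at B3LYP-D3(BJ)/def2-SVP, at 298.15 K. For the first reaction, in kcal/mol: 52.5 in electronic energy, 50.7 with zero-point energy, 50.2 as an enthalpy, 51.3 as a free energy (harmonic, 1 atm), 51.2 as a free energy (low modes after Grimme, 1 M).

The second reaction likewise starts from one open-chain molecule, `C/[CH:2]=[CH:11]\[C:9](N)=[C:12](\C)O`. It is a diene of four labelled carbons, C2, C11, C9 and C12, in that sequence. C2 carries a methyl group and a hydrogen, C11 a hydrogen only, C9 an amino group, and C12 a methyl group and a hydroxyl group. The drawn double bonds lie between C11 and C2 and between C12 and C9, with a single bond from C9 to C11 joining them. One bond forms and none breaks. C12-C2 forms between the two ends of the diene and closes a ring. C12-C9 drops to a single bond, C11-C2 drops to a single bond, and C9-C11 rises to a double bond. The four labelled carbons are the ring of four atoms at the transition state. The product, `C[CH:2]1[CH:11]=[C:9](N)[C:12]1(C)O`, is a cyclobutene: a four-membered carbon ring with one double bond, the amino group on the alkene carbon C9, and a methyl and a hydroxyl group on C12. C2 and C12 each have four single bonds in the product. New at the end are the ring and a tertiary alcohol carbon; the enol group and the conjugated pair of double bonds are gone. What does the same sequence of five energies give for this ring closure?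

The barrier of the second reaction, kind by kind, in kcal/mol: 50.0 (electronic energy), 48.6 (with zero-point energy), 48.1 (enthalpy), 49.5 (free energy, harmonic, 1 atm), 49.3 (free energy, low modes after Grimme, 1 M).

Set side by side, the first reaction turns one molecule into two, the second reaction one into one; in neither is a hydrogen among the atoms whose bonds form or break. The drawings add further points of likeness. Both starting molecules are open chains that carry an amino group and hydroxyl functionality, both pass through a ring of four reacting atoms, and both end with an amino group on an alkene carbon. There are points of unlikeness too. The four reacting atoms of the first reaction include an oxygen, and the products hold no ring; those of the second reaction are all carbons, and the ring persists in the product. The first reaction cleaves the carbon skeleton and moves a hydroxyl group from one carbon to another; the second reaction keeps every atom attached where it was and adds one carbon-carbon bond. The first reaction has a carbonyl group on both sides of the arrow, the second reaction has none. What does the vibrational correction do to each barrier? In the calculation, zero-point energy shifts the first reaction's barrier by -1.8 kcal/mol and the second's by -1.4 kcal/mol: the two steps are about the same. For the step beyond the enthalpy, going from enthalpy to free energy (harmonic, 1 atm) moves the first reaction's barrier by +1.1 kcal/mol and the second's by +1.4 kcal/mol: about the same step in both. How do these zero-point steps stand against wider sets of computed reactions of like molecule count? The first reaction's zero-point step, -1.8 kcal/mol, lies above the last tenth of the 1,588 computed reactions in which one molecule ends as more: median -4.2 kcal/mol, first and last tenth -6.1 kcal/mol and -2.3 kcal/mol. For the ring closure the reference set is a different one: among the 5,363 computed reactions in which one molecule stays one the zero-point step has a median of -2.2 kcal/mol and its first and last tenth at -3.9 kcal/mol and -0.9 kcal/mol: the second reaction's, -1.4 kcal/mol, lies between these two tenths. The closing entry of each sequence is referred to another standard state. A move of the standard state from 1 atm to 1 M changes neither free-energy barrier: one species goes in and one saddle point comes out in each reaction. With all five kinds of energy in view, which way does the comparison of the two barriers go? The first reaction's barrier less the second's is +2.5 kcal/mol in electronic energy and +1.9 kcal/mol in free energy (low modes after Grimme, 1 M): the gap moves by less than 1.0 kcal/mol. In 66 of 100 pairs of this kind the zero-point step is the lower for the reaction whose molecule ends as more; in this pair the two steps are about the same.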